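What sits on the reacting atoms in `CC(=O)[N-:1]/[N+:3](C)=[N:6]/C.CO[CH:9]=[CH2:4]>>CO[C@@H:9]1[N:1](C(C)=O)[N:3](C)[N:6](C)[CH2:4]1`? On the left, an acetyl group stands on N1, and a methyl group stands on each of N3 and N6. The methoxy group stands on C9, which also carries one hydrogen, and C4 is a methylene end with two hydrogens. The step drawn here, read from left to right, is a 1,3-dipolar cycloaddition of an azimine to an alkene. You have two molecules on the left. What is `C/[N:6]=[N+:3](\C)[N-:1]C(C)=O`? It is the azimine, a chain of three nitrogens with N3 in the middle: N1 bears the formal negative charge, N3 bears the formal positive charge, and a double bond joins N3 to N6. And `[CH2:4]=[CH:9]OC`? It is the alkene, with its double bond between C9 and C4. On the right you have one neutral molecule, `CO[C@H:9]1[CH2:4][N:6](C)[N:3](C)[N:1]1C(C)=O`, with a ring of five atoms, three nitrogens and two carbons, and no double bond in that ring. Which bonds are new? N6-C4 forms, and N1-C9 forms. Which bonds are gone? The double bond N6-N3 drops to a single bond, and the double bond C4-C9 drops to a single bond. What has become of C9? It is now a stereocentre, drawn in one configuration. The geometries come from B3LYP-D3(BJ)/def2-SVP and stay the same at both levels; a reaction energy is the difference between the separate, relaxed molecules of the two sides; the comparison is of electronic energies in the gas phase. From B3LYP-D3(BJ)/def2-SVP to B3LYP-D3(BJ)/def2-TZVP this step's reaction energy goes from -50.4 kcal/mol to -40.7 kcal/mol: a shift of +9.7 kcal/mol. Within the class, over 232 counted steps, shifts run from +8.5 kcal/mol to +11.5 kcal/mol in eight cases of ten, with a median of +10.0 kcal/mol; among those counted, this step lies inside that span. On a further step of the class, its reaction energy at B3LYP-D3(BJ)/def2-SVP plus 10.0 kcal/mol stands for the one at B3LYP-D3(BJ)/def2-TZVP, usually to within 1.5 kcal/mol (how far the span above reaches from its median); that margin is on the change of level alone. Applied to this step, the rule turns -50.4 kcal/mol into -40.4 kcal/mol (plus 10.0 kcal/mol), against -40.7 kcal/mol at B3LYP-D3(BJ)/def2-TZVP, 0.3 kcal/mol away, inside the margin.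

How often such an estimate holds was counted on some computed cases of the class; for further cases it may hold less often.

With the geometries unchanged, a better level, ωB97M-V/def2-TZVP, gives this step a reaction energy of -52.8 kcal/mol.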